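The groups at the reacting atoms can be read off the reaction as drawn: `CCOC(=O)c1ccc(/[N:5]=[CH:4]/[C:2](C)=[N+:8]=[N-:3])cc1>>CCOC(=O)c1ccc(-[n:5]2[cH:4][c:2](C)[n:8][n:3]2)cc1`. The step drawn here, read from left to right, is a ring closure of an alpha-diazoimine to a 1,2,3-triazole.

In the reactant, five labelled atoms make up an open chain that runs N5, C4, C2, N8, N3. N5 is the imine nitrogen. It carries a benzene ring, and that ring carries an ethyl ester group at the position para to N5, so the ester group stands on the benzene ring and on none of the labelled atoms. C4 is the imine carbon: it is joined to N5 by a double bond, carries one hydrogen and has C2 as its other neighbour. C2 carries a methyl group and is the carbon of the diazo group, with a double bond to N8. N8 is the central atom of that group and bears a positive formal charge. N3 is the terminal atom of the chain, bears a negative formal charge and has no substituent. The two ends of the chain, N5 and N3, are unbonded in the reactant.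

Reactant and product are isomers: no atom enters or leaves. The product holds a five-membered ring, the triazole, attached to the benzene ring through one of its nitrogen atoms. One bond forms, N5-N3, and it joins the two ends of the chain, so the ring closes. No bond breaks. N5-C4 drops to a single bond, and so does C2-N8. C4-C2, a single bond in the reactant, gains double-bond character. N8 and N3 stay bonded to each other as neighbours in the ring, and their formal charges are gone.

Around the ring of the product, N5 still carries the benzene ring and now has C4 and N3 as its ring neighbours. C4 keeps its hydrogen and stands between N5 and C2. C2 keeps its methyl group and stands between C4 and N8. N8 and N3 carry no substituent. The ethyl ester group is unchanged on the benzene ring.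

How far a bond has come means the share that it has made of its change in Wiberg bond order between the path's two ends; energies are electronic, at B3LYP-D3(BJ)/def2-SVP, in the gas phase, counted from the minimum at the reactant end of the path. This step's barrier is 6.7 kcal/mol and its reaction energy -20.2 kcal/mol. The saddle point has N5-N3 at 2.30 Å (bond order 0.29). The 54 steps of its class, computed alike, have a median of 20% for how far the forming bond has come at the saddle point, and eight of ten lie between 16% and 23%; here it is 19%: this step lies inside that span. Up to a reaction energy of -22.4 kcal/mol, their median, these steps make up the more downhill half, with saddle points at a median of 19%; the other half at 21%: in this class the bonds have come less far at the saddle points of the more downhill steps; this step is of the less downhill half. Beside two other classes computed alike, from the most downhill on, each with its median reaction energy and the median of how far the bonds have come at its saddle points: 120 steps of the kind an epoxidation of an alkene by a peracid (the Prilezhaev reaction): -52.6 kcal/mol, 28%; this step's own class, 54 steps: -22.4 kcal/mol, 20%; 409 steps of the kind a retro-hetero-Diels-Alder loss of carbon dioxide from a 3,6-dihydro-2-pyranone to a diene: -0.4 kcal/mol, 53%. In this step's class the bonds have come within 4 points of the class's median in eight of ten or more of the steps: so much to allow for on a next step of the class; less far the more downhill that next step is.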